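`CC(=O)c1ccc([C:6]#[N+:2][N-:8][CH:9]=[CH2:7])cc1`

Reacting atoms first, straight from the drawing: C6 carries a para-acetylphenyl ring and no hydrogen, C7 is a terminal methylene end with two hydrogens, and C9 next to it has one hydrogen. Neither N2 nor N8 bears a hydrogen. The step as drawn: `CC(=O)c1ccc([C:6]#[N+:2][N-:8][CH:9]=[CH2:7])cc1>>CC(=O)c1ccc([C:6]2=[N:2][N:8]=[CH:9][CH2:7]2)cc1`. The step drawn here, read from left to right, is a 1,5-electrocyclisation of an N-vinyl nitrile imine. On the left stands an open-chain molecule: C6 is triply bonded to N2, N2 has the formal plus charge, N8 has the formal minus charge, and C9-C7 is a double bond, the vinyl group on N8. The acetyl group stands para to C6 on the benzene ring, outside the chain. On the right stands one neutral molecule with a five-membered ring made of C6, N2, N8, C9 and C7, the two nitrogens adjacent. The one new bond is C6-C7, joining the two ends of the chain, and it closes that ring. No bond between these atoms is gone on the product side. C6-N2 goes from triple to double as drawn. C9-C7 drops to a single bond. N8-C9 rises to a double bond. Both formal charges are gone on the right, and C7 is now a ring methylene between C6 and C9. A single level serves throughout, B3LYP-D3(BJ)/def2-SVP in the gas phase, for geometries and harmonic frequencies too; each reaction energy is the difference between the reactant and the product, each at its lowest located minimum: what the product side has, less what the reactant side has; throughout this class one molecule becomes another. This step has an electronic reaction energy of -37.5 kcal/mol; with zero-point energy it stands at -35.9 kcal/mol: a correction of +1.6 kcal/mol. With the count of molecules unchanged no vibration is won from free motion or lost to it; each vibration holds zero-point energy even at absolute zero, and the correction comes from how stiff the vibrations are on either side. Whatever the class, over 14,077 computed steps in which one molecule becomes another, the largest with 26 non-hydrogen atoms, the median of the corrections is 0.0 kcal/mol and four in five fall between -0.9 kcal/mol and +1.8 kcal/mol; a step of an unknown class can go by its electronic reaction energy alone, give or take 1.8 kcal/mol. In this class by itself 133 steps are counted: a median correction of +1.5 kcal/mol, with four in five from +1.2 kcal/mol to +1.7 kcal/mol; the step told here stands inside that range. Knowing the class sharpens the estimate: add 1.5 kcal/mol to the electronic reaction energy of a further step to reach the one with zero-point energy, margin 0.3 kcal/mol (how far that range reaches from its median); what the margin covers is the correction's spread, not the error of a reaction energy. Here the rule by the count of molecules leaves -37.5 kcal/mol as it stands, and the calculation gives -35.9 kcal/mol: a gap of 1.6 kcal/mol, inside that rule's margin of 1.8 kcal/mol. With the class known, -37.5 kcal/mol plus 1.5 kcal/mol comes to -36.0 kcal/mol, which leaves 0.1 kcal/mol to the computed -35.9 kcal/mol, inside the class's margin of 0.3 kcal/mol; on this step the class's rule is the closer of the two. B3LYP-D3(BJ)/def2-SVP puts this step's electronic reaction energy too high: on the same geometries ωB97M-V/def2-TZVP gives -50.1 kcal/mol.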